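`C[N-:2][N+:3]#[C:4]C(F)(F)F.CC[C:6](C1CC1)=[O:7]`

At the saddle point the reacting atoms form a ring of five, N2, N3, C4, O7 and C6, and beside that ring we write the reaction as drawn: `C[N-:2][N+:3]#[C:4]C(F)(F)F.CC[C:6](C1CC1)=[O:7]>>CC[C@@:6]1(C2CC2)[N:2](C)[N:3]=[C:4](C(F)(F)F)[O:7]1`. As drawn, from left to right, this step is a 1,3-dipolar cycloaddition of a nitrile imine to a carbonyl group.

Let us read the left side. N2 carries the methyl group and is joined to N3, N3 is joined to C4, and C4 carries the trifluoromethyl group. On the ketone, C6 carries an ethyl group and a cyclopropyl group, and O7 is double-bonded to C6. On the right, C4-O7 and N2-C6 are new bonds, O7-C6 drops to a single bond, and C4-N3, drawn triple on the left, is drawn double.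

We have this saddle point and the minima on both sides from optimisation at B3LYP-D3(BJ)/def2-SVP, and every other level on our board is a single point on those structures. Two questions stay open. How high is the barrier at each level? And how far does each barrier stand from the one at the level of the optimisation?

Unless the sentence names something else, read every energy as electronic energy at B3LYP-D3(BJ)/def2-SVP in the gas phase and every barrier as measured from the separated molecules.

We start from the optimisation, where the calculation gives a barrier that comes to 5.8 kcal/mol above the separated molecules, in electronic energy at B3LYP-D3(BJ)/def2-SVP in the gas phase. Now we take the single points, one functional after the other, then one basis set after the other. First comes a barrier that comes to 12.9 kcal/mol above the separated molecules, in electronic energy at B3LYP/6-31G(d)//B3LYP-D3(BJ)/def2-SVP in the gas phase. Next the basis set stays and the functional is another one. That single point yields a barrier that comes to 8.6 kcal/mol above the separated molecules, in electronic energy at M06-2X/6-31G(d)//B3LYP-D3(BJ)/def2-SVP in the gas phase. Now the functional stays and the basis set is another one. Here we write down a barrier that comes to 13.6 kcal/mol above the separated molecules, in electronic energy at M06-2X/def2-TZVP//B3LYP-D3(BJ)/def2-SVP in the gas phase.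

Now the reaction energies, in the same order. The optimisation gives us a reaction energy of -48.2 kcal/mol between the separate, relaxed molecules of the two sides, in electronic energy at B3LYP-D3(BJ)/def2-SVP in the gas phase. The first single point brings a reaction energy of -38.4 kcal/mol between the separate, relaxed molecules of the two sides, in electronic energy at B3LYP/6-31G(d)//B3LYP-D3(BJ)/def2-SVP in the gas phase. The second brings a reaction energy of -57.8 kcal/mol between the separate, relaxed molecules of the two sides, in electronic energy at M06-2X/6-31G(d)//B3LYP-D3(BJ)/def2-SVP in the gas phase. The third brings a reaction energy of -51.1 kcal/mol between the separate, relaxed molecules of the two sides, in electronic energy at M06-2X/def2-TZVP//B3LYP-D3(BJ)/def2-SVP in the gas phase.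

Back to our second question, taking the levels in the same order again. From B3LYP-D3(BJ)/def2-SVP to B3LYP/6-31G(d)//B3LYP-D3(BJ)/def2-SVP the barrier, counted from the separated molecules, rises by 7.1 kcal/mol; both barriers are in electronic energy in the gas phase. Next on the board, from B3LYP-D3(BJ)/def2-SVP to M06-2X/6-31G(d)//B3LYP-D3(BJ)/def2-SVP the barrier, counted from the separated molecules, rises by 2.8 kcal/mol; both barriers are in electronic energy in the gas phase. And for our third single point, from B3LYP-D3(BJ)/def2-SVP to M06-2X/def2-TZVP//B3LYP-D3(BJ)/def2-SVP the barrier, counted from the separated molecules, rises by 7.8 kcal/mol; both barriers are in electronic energy in the gas phase.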